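`COC(=O)[C:2]1=[CH:3][CH:1]=[CH:4]C1.COC(=O)C[CH:6]=[O:9]`

The ester group sits directly on C2 of the five-membered ring in `COC(=O)[C:2]1=[CH:3][CH:1]=[CH:4]C1`. C2 and C3 share one double bond, C1 and C4 share the other, and a methylene group links C4 back to C2. In `COC(=O)C[CH:6]=[O:9]`, the aldehyde carbon C6 carries a methylene group with a second ester group on it, and O9 is the aldehyde oxygen. The product as drawn is `COC(=O)C[C@H:6]1[C@H:4]2C[C@:2](C(=O)OC)([CH:3]=[CH:1]2)[O:9]1`.

Two bonds form: C4-C6 and C2-O9. So the ring carbon with the ester group takes the oxygen, and C4 takes the aldehyde carbon. C1-C3 rises to a double bond, and C2-C3, C1-C4 and C6-O9 drop to single bonds. The step drawn here, read from left to right, is a hetero-Diels-Alder reaction of a diene with a heterodienophile. At the saddle point the reacting atoms form a ring of six atoms, and the shape is exo.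

The saddle point and the minima on both sides were optimised at B3LYP-D3(BJ)/def2-SVP, and every other level here is a single point on those structures. How high is the barrier to making these two bonds, and how far does the number differ from level to level?

The setting, unless another is named: electronic energy, B3LYP-D3(BJ)/def2-SVP, the gas phase, with a barrier measured from the separated molecules. Take the dispersion term first: at B3LYP-D3(BJ)/def2-SVP, in electronic energy, the D3(BJ) dispersion term lowers the barrier, counted from the separated molecules, by 8.1 kcal/mol. Now the basis set: going from B3LYP-D3(BJ)/def2-SVP to B3LYP-D3(BJ)/6-31G(d)//B3LYP-D3(BJ)/def2-SVP, in electronic energy in the gas phase, moves the barrier, counted from the separated molecules, by 0.8 kcal/mol: the two values count as about the same. On to the next level: going from B3LYP-D3(BJ)/def2-SVP to M06-2X/6-31G(d)//B3LYP-D3(BJ)/def2-SVP, in electronic energy in the gas phase, raises the barrier, counted from the separated molecules, by 1.6 kcal/mol. Then comes another: going from B3LYP-D3(BJ)/def2-SVP to PBE0-D3(BJ)/def2-SVP//B3LYP-D3(BJ)/def2-SVP, in electronic energy in the gas phase, lowers the barrier, counted from the separated molecules, by 2.7 kcal/mol. The final change of level is this one: going from B3LYP-D3(BJ)/def2-SVP to ωB97X-D/6-311+G(d,p)//B3LYP-D3(BJ)/def2-SVP, in electronic energy in the gas phase, raises the barrier, counted from the separated molecules, by 4.7 kcal/mol.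

What are the barriers themselves? Keeping the structures of the saddle point and of the minima on both sides as B3LYP-D3(BJ)/def2-SVP gave them, the barrier in electronic energy above the separated molecules in the gas phase is 18.9 kcal/mol at B3LYP-D3(BJ)/def2-SVP, 27.0 kcal/mol at B3LYP/def2-SVP, 18.1 kcal/mol at B3LYP-D3(BJ)/6-31G(d), 20.5 kcal/mol at M06-2X/6-31G(d), 16.2 kcal/mol at PBE0-D3(BJ)/def2-SVP and 23.6 kcal/mol at ωB97X-D/6-311+G(d,p).

And on which side of zero does the product lie? At the level of the structures, the step comes to a -4.8 kcal/mol reaction energy between the separate, relaxed molecules of the two sides, in electronic energy at B3LYP-D3(BJ)/def2-SVP in the gas phase. Next stand a 2.9 kcal/mol reaction energy between the separate, relaxed molecules of the two sides, in electronic energy at B3LYP/def2-SVP//B3LYP-D3(BJ)/def2-SVP in the gas phase and a -5.3 kcal/mol reaction energy between the separate, relaxed molecules of the two sides, in electronic energy at B3LYP-D3(BJ)/6-31G(d)//B3LYP-D3(BJ)/def2-SVP in the gas phase. Then come a -12.7 kcal/mol reaction energy between the separate, relaxed molecules of the two sides, in electronic energy at M06-2X/6-31G(d)//B3LYP-D3(BJ)/def2-SVP in the gas phase and a -13.1 kcal/mol reaction energy between the separate, relaxed molecules of the two sides, in electronic energy at PBE0-D3(BJ)/def2-SVP//B3LYP-D3(BJ)/def2-SVP in the gas phase. The list closes with a -5.9 kcal/mol reaction energy between the separate, relaxed molecules of the two sides, in electronic energy at ωB97X-D/6-311+G(d,p)//B3LYP-D3(BJ)/def2-SVP in the gas phase.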